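`C/[CH:5]=[C:9](\C(F)(F)F)[O:2][B:1](C)C.C[CH:3]=[O:4]`

The bonds to be made and broken, C5-C3, B1-O4 and O2-B1, are read from the labelled reaction `C/[CH:5]=[C:9](\C(F)(F)F)[O:2][B:1](C)C.C[CH:3]=[O:4]>>C[C@H:5]([C:9](C(F)(F)F)=[O:2])[C@H:3](C)[O:4][B:1](C)C`. As drawn, from left to right, this step is an aldol addition of a boron enolate to an aldehyde over a ring of six in which boron passes from the enolate's oxygen to the aldehyde's. The left side holds two molecules. One is the boron enolate `C/[CH:5]=[C:9](/[O:2][B:1](C)C)C(F)(F)F`, whose carbon-carbon double bond joins C5 to C9. A methyl group sits on C5, and a trifluoromethyl group sits on C9. O2 links C9 to B1, and B1 carries two methyl groups. The other molecule is the aldehyde `C[CH:3]=[O:4]`, in which the carbonyl carbon C3 bears a methyl group and is double-bonded to O4. The right side holds one molecule, `C[B:1](C)[O:4][C@@H:3](C)[C@H:5](C)[C:9](=[O:2])C(F)(F)F`, a trifluoromethyl ketone with a boron-bearing oxygen on the carbon chain. The new bond C5-C3 joins the two carbon skeletons, with C5 as the former enolate carbon and C3 as the former aldehyde carbon. The new bond B1-O4 places boron on the former aldehyde oxygen, and O2-B1 is lost. C9-O2 rises to a double bond, which makes O2 the ketone oxygen. C5-C9 drops to a single bond, and O4-C3 drops to a single bond. C5 and C3 are both stereocentres in the product, each drawn with a defined configuration, and the enolate is drawn with a defined double-bond geometry. In this class two molecules become one; for both reaction energies the reactant side's energy is taken off the product side's: a difference between the separate, relaxed molecules of the two sides; everything here is at B3LYP-D3(BJ)/def2-SVP in the gas phase, the geometries and harmonic frequencies too. This step's reaction energy is -26.3 kcal/mol in electronic energy and -22.1 kcal/mol with zero-point energy: a correction of +4.2 kcal/mol. Zero-point energy is what vibrations hold even at absolute zero; where two molecules join, part of their translation and rotation turns into new vibrations, which add to the product side's zero-point energy. Over all 22,029 computed steps in which two molecules become one, whatever their class, none larger than 28 non-hydrogen atoms, the corrections have their median at +4.5 kcal/mol; +3.4 kcal/mol to +5.6 kcal/mol holds four in five; without a class to go by, the estimate is the electronic reaction energy plus 4.5 kcal/mol, give or take 1.1 kcal/mol. That count is mostly of cycloadditions, though, and a whole class of any kind can lie outside its margin. Among 54 counted steps of this class the median correction is +4.2 kcal/mol; +3.5 kcal/mol to +4.8 kcal/mol holds four in five; the step told here stands inside that range. For a further step of the class: add 4.2 kcal/mol to its electronic reaction energy to obtain the one with zero-point energy; margin 0.7 kcal/mol, as far as that range reaches from the median; the two margins come from how far the corrections scatter; the error of the level itself is in neither. On this step the coarser rule gives -21.8 kcal/mol against -22.1 kcal/mol computed: 0.3 kcal/mol apart, inside the coarser rule's margin of 1.1 kcal/mol. The class's rule on this step: -26.3 kcal/mol plus 4.2 kcal/mol gives -22.1 kcal/mol, which is the computed value to the tenth; here the class's rule comes nearer.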